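The forecaster had the drawing to go on: the structures, the bonds that change, the level, the medium and the question asked, with no number from the calculation in sight. Here is the step as it was handed over: `CC(=O)c1cc[c:5]([C:3](=O)[N:9]=[N+:2]=[N-:6])cc1>>CC(=O)c1cc[c:5]([N:9]=[C:3]=O)cc1.[N:2]#[N:6]`. The step drawn here, read from left to right, is a Curtius rearrangement.

Any chemist can read a good deal off that line. On the left, a benzene ring carries an acetyl group on one side and, straight across the ring, an acyl azide. Ring carbon C5 is bonded to the carbonyl carbon C3, C3 is bonded to N9, and N9 starts the chain of three nitrogens that runs on through N2 to N6. On the right, the ring carries an isocyanate group, with C5 now bonded to N9, and N2 and N6 have gone off as dinitrogen. C5-N9 forms, C5-C3 breaks and N9-N2 breaks, and C3-N9 rises to a double bond and N2-N6 to a triple bond.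

The forecaster reasoned that C5 would shift from C3 to N9 as dinitrogen left, all in one motion. The forecaster assumed that the azide would be a comfortable, well-conjugated molecule with little to push it along, which is mistaken as to driving force, since an acyl azide is energy-rich and prone to lose dinitrogen. The forecaster also thought that the ring would pay for the shift by handing electron density from C5 to N9. The acetyl group across the ring should make C5 a poorer partner for N9. The forecaster concluded that the barrier should sit above that of a plain benzoyl azide. For the geometry, N9-N2 was expected to be stretched a good way at the top of the climb. The forecaster reasoned that C5-N9 should still be long there, since the shift of the ring would trail the loss of dinitrogen. The forecaster judged that the transition state would be central, with one bond well stretched and the other only partly formed.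

Now the calculation, beginning with the structure at the top of the climb. The saddle point carries a single imaginary frequency of 578i cm-1. Take the new bond to the ring. In the finished isocyanate the calculation has C5-N9 at 1.39 Å at the product end of the path. The saddle point itself has C5-N9 at 2.12 Å at the transition state. The forecast of 2.05 Å for C5-N9 is 0.07 Å shorter than the calculated value and counts as a hit.

Next comes the bond to the departing dinitrogen, with N9-N2 at 1.24 Å at the reactant end of the path and N9-N2 at 1.77 Å at the transition state. The forecast of 1.55 Å for N9-N2 is 0.22 Å shorter than the calculated value. The link from the ring to the carbonyl carbon shows C5-C3 at 1.49 Å at the reactant end of the path and C5-C3 at 1.56 Å at the transition state.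

Bond orders are Wiberg bond orders in the IAO basis and charges are IAO charges, at B3LYP-D3(BJ)/def2-SVP. On that count the saddle point has a bond order of 0.18 for C5-N9 at the transition state, a bond order of 0.80 for C5-C3 and a bond order of 0.51 for N9-N2. Beside these stand a bond order of 1.41 for C3-N9 and a bond order of 2.86 for N2-N6. C5-N9 stands at 16% of its change in bond order. C5-C3 stands at 22% of its change in bond order. N9-N2 stands at 65% of its change in bond order. The three forming and breaking bonds have made 34% of their change in bond order on average. The blind forecast that the transition state would be central does not hold: this is an early transition state.

How do the atoms move across the top? Of the stretching of the three forming and breaking bonds in the imaginary mode, N9-N2 makes up 69%. Of the stretching of the three forming and breaking bonds in the imaginary mode, C5-N9 makes up 29%. On the sequence, along the path C5-N9 lags behind N9-N2. Along the path the bonds change in one stage.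

A chemist will also want to see the charges on the atoms involved. The nitrogen that leaves has N2 with a charge of 0.36 e at the reactant end of the path and N2 with a charge of 0.15 e at the transition state. The nitrogen that receives the ring has N9 with a charge of -0.32 e at the reactant end of the path and N9 with a charge of -0.26 e at the transition state. The ring carbon that travels has C5 with a charge of -0.04 e at the reactant end of the path and C5 with a charge of 0.00 e at the transition state.

That leaves the energies, which decide what it takes to run this step. Unless something else is named, an energy here is a free energy (low modes after Grimme, 1 M) at PBE0-D3(BJ)/def2-TZVP on geometries from B3LYP-D3(BJ)/def2-SVP in the gas phase, and a barrier is counted from the reactant at its lowest located minimum. For the step as a whole, the calculation has a -56.2 kcal/mol reaction energy in free energy (low modes after Grimme, 1 M) between the separate, relaxed molecules of the two sides at PBE0-D3(BJ)/def2-TZVP//B3LYP-D3(BJ)/def2-SVP in the gas phase. The climb to the saddle point comes out as a barrier of 34.9 kcal/mol in free energy (low modes after Grimme, 1 M) above the reactant at its lowest located minimum at PBE0-D3(BJ)/def2-TZVP//B3LYP-D3(BJ)/def2-SVP in the gas phase. The blind forecast of 28.5 kcal/mol for the barrier in free energy (low modes after Grimme, 1 M) above the reactant at its lowest located minimum at PBE0-D3(BJ)/def2-TZVP//B3LYP-D3(BJ)/def2-SVP in the gas phase lies 6.4 kcal/mol under the calculated value. For steps of this kind the more reliable ωB97M-V/def2-TZVP puts the barrier about 7 kcal/mol lower than PBE0-D3(BJ)/def2-TZVP does. For steps of this kind ωB97M-V/def2-TZVP puts the reaction energy about 9 kcal/mol lower than PBE0-D3(BJ)/def2-TZVP does, which would make it about -65 kcal/mol in free energy for this step.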